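In `CC(=O)[N-:6][N+:5](C)=[CH2:3].C1CC1[C:7]#[CH:4]>>CC(=O)[N:6]1[N:5](C)[CH2:3][CH:4]=[C:7]1C1CC1`, an acetyl group sits on N6 and a methyl group on N5, and C3 is a methylene end; in the other molecule, C7 bears a cyclopropyl group and C4 bears one hydrogen. The step drawn here, read from left to right, is a 1,3-dipolar cycloaddition of an azomethine imine to an alkyne. The azomethine imine is an open chain of C3, N5 and N6, with a double bond between C3 and N5, a formal positive charge on N5 and a formal negative charge on N6. The alkyne is a terminal one, and C4-C7 is its triple bond. Two bonds form: C3-C4 joins the methylene end to the hydrogen-bearing alkyne carbon, and N6-C7 joins the acetyl-bearing nitrogen to the cyclopropyl-bearing alkyne carbon. C3-N5 drops to a single bond. C4-C7 is a double bond in the product. The product is a five-membered ring of N6, N5, C3, C4 and C7, and neither nitrogen in it carries a formal charge. As its zero a barrier has the separated molecules; one level serves throughout, B3LYP-D3(BJ)/def2-SVP, and the energies are electronic; no structure was relaxed in a solvent model: each such model acts on the gas-phase geometries as they are. From the gas phase to a conductor-like polarizable continuum model of toluene this step's barrier goes from 5.8 kcal/mol to 7.1 kcal/mol: the change of medium shifts the barrier by +1.3 kcal/mol. With 187 steps of this class counted, a median shift of +1.7 kcal/mol is found, and a span of +1.0 kcal/mol to +3.0 kcal/mol for eight of ten; this step is one of the counted; it lies within that span. As for a further step of this class, the barrier in the conductor-like model of toluene is estimated as the one in the gas phase plus 1.7 kcal/mol; the margin on that is 1.3 kcal/mol, the span's greatest distance from the median; the margin is as wide as the shift scatters in the class and says nothing of a model's accuracy; at 1.3 kcal/mol the margin is over half of the median's 1.7 kcal/mol: the rule says which way the barrier shifts rather than how far. For the step at hand, 5.8 kcal/mol plus 1.7 kcal/mol gives 7.5 kcal/mol, and the calculation in the conductor-like model of toluene has 7.1 kcal/mol, so that 0.4 kcal/mol lies between the two, inside the margin; with nothing added the gap would be 1.3 kcal/mol.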